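`CO[C:2]1=[CH:5][CH:7]=[CH:8][C@@H:4]1[SiH3:9]>>CO[C:2]1([SiH3:9])[CH:5]=[CH:7][CH:8]=[CH:4]1`

`CC(C)C[C:2]1=[CH:5][CH:7]=[CH:8][C@@H:4]1[SiH3:9]>>CC(C)C[C:2]1([SiH3:9])[CH:5]=[CH:7][CH:8]=[CH:4]1`

The two reactions shown share their class: either one, taken from left to right as drawn, is a [1,5]-sigmatropic shift of a silyl group around a cyclopentadiene ring.

Both reactions start from a five-membered carbon ring with a silyl group on it, and the same bonds change in each. On the left-hand side of the methoxy member and of the isobutyl member, the silyl group is on C4, and the ring carbon C2 is part of a ring double bond. On the right-hand side, the silyl group is on C2, which now has four single bonds, and C4 is part of a ring double bond. The right-hand side has the new bond Si9-C2, and the left-hand side's Si9-C4 is lost. In the ring, C2-C5 drops to a single bond and C7-C8 drops to a single bond. C5-C7 rises to a double bond and C4-C8 rises to a double bond. The one group that is changed is the group on C2: a methoxy group, joined through its oxygen, in the methoxy member, and an isobutyl group, joined through its methylene end, in the isobutyl member. On both sides it sits on an atom whose bonds change. On the left-hand side, that atom is next to the silyl-bearing carbon C4. On the right-hand side, it carries the silyl group itself.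

Lower means more negative or less positive, and a lower member is named only where the two differ by more than 1.0 kcal/mol; the four reaction energies are electronic energies, computed at B3LYP-D3(BJ)/def2-SVP; structures are not part of the comparison: reactants and products are the gas-phase ones in both media; both reaction energies are defined alike: the difference between the reactant and the product, each at its lowest located minimum, with the left-hand side subtracted.

The reaction energies in the gas phase are 14.8 kcal/mol (the methoxy member) and 4.0 kcal/mol (the isobutyl member); the two differ by 10.8 kcal/mol, with the isobutyl member the lower.

In a conductor-like polarizable continuum model of acetonitrile the reaction energy of the methoxy member is 14.8 kcal/mol and that of the isobutyl member 4.3 kcal/mol; the two differ by 10.5 kcal/mol, with the isobutyl member the lower.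

The difference, the isobutyl member's reaction energy less the methoxy member's, is itself a reaction energy: that of a formal exchange, the isobutyl member's reaction run forwards and the methoxy member's run backwards.

On going from the gas phase to the conductor-like model of acetonitrile the reaction energy of the methoxy member shifts by 0.0 kcal/mol, the one of the isobutyl member by +0.3 kcal/mol; the difference was -10.8 kcal/mol and becomes -10.5 kcal/mol: a change of 0.3 kcal/mol.

For this class the count runs over 127 pairs, which draw on 106 reactions: by size, reaction energies shift by 0.2 kcal/mol in the median and differences change by 0.4 kcal/mol; eight in ten differences change by no more than 0.6 kcal/mol; a lower member is named in the gas phase in 108 pairs; in the conductor-like model of acetonitrile that member stays lower in 104, gives way in none, and the call is too close in 4; that count includes this pair.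

If the pair is a new one of this class, take the difference in the conductor-like model of acetonitrile to be its value in the gas phase: within 0.6 kcal/mol of that value eight times out of ten; the ranking is kept in 104 of 108 ranked pairs; single reaction energies are shifted no more than differences in this class: 0.2 kcal/mol against 0.4 kcal/mol in the median; agreement between the two settings is counted; the accuracy of the continuum model is a separate matter.

This pair: a change of 0.3 kcal/mol in the difference, within the 0.6 kcal/mol that covers eight pairs in ten; and the isobutyl member keeps the lower reaction energy from the gas phase to the conductor-like model of acetonitrile.

How often such an estimate holds was counted on some computed cases of the class; for further cases it may hold less often.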